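Start with what hangs on the ends of each partner. The diene `O=[N+]([O-])/[CH:9]=[CH:8]/[CH:4]=[CH2:1]` carries a nitro group on C9, and its other end, C1, is a bare methylene. The dienophile `O=C(C(F)(F)F)[CH:2]=[CH2:5]` carries a trifluoromethyl ketone group on C2, and its other end, C5, is a bare methylene too. Each partner thus has one substituted end and one methylene end, so the two molecules can join in two ways.

In the meta joining, C1-C2 and C9-C5 form. The product of the exo meta path, `O=C([C@@H:2]1[CH2:1][CH:4]=[CH:8][C@@H:9]([N+](=O)[O-])[CH2:5]1)C(F)(F)F`, has the nitro group and the ketone group on two ring carbons that are both bonded to C5. In the ortho joining, C1-C5 and C9-C2 form. The product of the endo ortho path, `O=C([C@H:2]1[CH2:5][CH2:1][CH:4]=[CH:8][C@H:9]1[N+](=O)[O-])C(F)(F)F`, has the two groups on adjacent ring carbons. Either way, the reacting atoms form a ring of six atoms at the transition state, and the diene is s-cis. C4-C8 rises to a double bond, while C1-C4, C8-C9 and C2-C5 each drop to a single bond. Each joining comes in an endo and an exo form, which make the same bonds and differ by name. That gives four paths: exo meta, endo ortho, endo meta and exo ortho.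

The forecaster reasoned that the nitro group would polarize the diene. It mistook C1 for the more nucleophilic end and C9 for the more electrophilic end, though the nitro group in fact makes the far end, C1, the more electrophilic one. The forecaster expected that the ketone group would make C5 the electrophilic end and leave C2 as the end that would best donate. From its mistaken view of the diene, the forecaster reasoned that the matching pairs would be C1 with C5 and C9 with C2. The forecaster expected that both ortho paths would lie below both meta paths. The forecaster thought that an endo ketone group would interact with the forming conjugated system and lower the barrier. The forecaster expected that endo would lie below exo on each joining, with endo ortho lowest and exo ortho next.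

What follows is electronic energy at ωB97M-V/def2-TZVP on geometries from B3LYP-D3(BJ)/def2-SVP in the gas phase wherever nothing else is named, with each barrier counted from the separated molecules. The blind forecast that the barriers would rise in the order the endo ortho path, the exo ortho path, the endo meta path and the exo meta path does not hold: in rising order of the barrier in electronic energy above the separated molecules at ωB97M-V/def2-TZVP//B3LYP-D3(BJ)/def2-SVP in the gas phase: the endo meta path, 13.6 kcal/mol, and the endo ortho path, 14.4 kcal/mol, about the same; the exo meta path, 15.5 kcal/mol, and the exo ortho path, 16.5 kcal/mol, about the same.

Between the two endo paths, the barrier in electronic energy above the separated molecules at ωB97M-V/def2-TZVP//B3LYP-D3(BJ)/def2-SVP in the gas phase of the endo ortho path and that of the endo meta path lie 0.8 kcal/mol apart, which counts as about the same. The endo meta path and the endo ortho path lie too close to name a winner. Staying with the meta joining, the barrier in electronic energy above the separated molecules at ωB97M-V/def2-TZVP//B3LYP-D3(BJ)/def2-SVP in the gas phase of the endo meta path lies 1.9 kcal/mol below that of the exo meta path. The whole set has a range of 2.9 kcal/mol between the lowest and the highest value of the barrier in electronic energy above the separated molecules at ωB97M-V/def2-TZVP//B3LYP-D3(BJ)/def2-SVP in the gas phase in the series.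

Next come the transition states themselves. The charges are IAO charges and the bond orders are of Wiberg's kind, in the IAO basis, at B3LYP-D3(BJ)/def2-SVP. The transition state is early in all four paths. For the meta joining, the two forming bonds have made 34% of their change in bond order on average at the transition state of the exo meta path, and the two forming bonds have made 34% of their change in bond order on average at the transition state of the endo meta path. For the ortho joining, the two forming bonds have made 32% of their change in bond order on average at the transition state of the endo ortho path, and the two forming bonds have made 34% of their change in bond order on average at the transition state of the exo ortho path.

Which of the two new bonds has come further on each path? C9-C5 is further along than C1-C2 at the transition state of the exo meta path, and at the transition state of the endo meta path, C9-C5 is further along than C1-C2. On the ortho joining, at the transition state of the endo ortho path, C1-C5 is further along than C9-C2, and at the transition state of the exo ortho path, C1-C5 is further along than C9-C2. The same question can be put as one figure for each path. Setting the four side by side, in rising order of the synchronicity at the transition state: the endo ortho path, 0.52; the exo ortho path, 0.66, and the endo meta path, 0.68, about the same; the exo meta path, 0.78.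

The substituted carbons can be compared across the paths as well. For the nitro-bearing carbon, the meta paths show -0.08 e on C9 at the transition state of the exo meta path and -0.07 e on C9 at the transition state of the endo meta path. The ortho paths show -0.10 e on C9 at the transition state of the endo ortho path and -0.08 e on C9 at the transition state of the exo ortho path. For the ketone-bearing carbon, the meta paths show -0.21 e on C2 at the transition state of the exo meta path and -0.20 e on C2 at the transition state of the endo meta path. The ortho paths show -0.19 e on C2 at the transition state of the endo ortho path and -0.19 e on C2 at the transition state of the exo ortho path.

A second set of barriers comes with the geometries themselves. That set has a barrier on the endo meta path of 6.4 kcal/mol in electronic energy above the separated molecules at B3LYP-D3(BJ)/def2-SVP in the gas phase. Beside it stands a barrier on the endo ortho path of 6.5 kcal/mol in electronic energy above the separated molecules at B3LYP-D3(BJ)/def2-SVP in the gas phase. For the exo paths, the set has a barrier on the exo meta path of 8.3 kcal/mol in electronic energy above the separated molecules at B3LYP-D3(BJ)/def2-SVP in the gas phase. Beside that stands a barrier on the exo ortho path of 8.4 kcal/mol in electronic energy above the separated molecules at B3LYP-D3(BJ)/def2-SVP in the gas phase.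

Now the reaction energies. In rising order of the reaction energy in electronic energy between the separate, relaxed molecules of the two sides at ωB97M-V/def2-TZVP//B3LYP-D3(BJ)/def2-SVP in the gas phase: the exo meta path, -47.8 kcal/mol, and the exo ortho path, -47.5 kcal/mol, about the same; the endo meta path, -46.0 kcal/mol, and the endo ortho path, -45.8 kcal/mol, about the same.

Does the reaction energy go along with the barrier across the four paths?

Among the four paths, in every pair that differs in both, the lower barrier in electronic energy above the separated molecules at ωB97M-V/def2-TZVP//B3LYP-D3(BJ)/def2-SVP in the gas phase goes with the higher reaction energy between the separate, relaxed molecules of the two sides.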